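On seeing the structures the forecaster thought at once of the ring that holds the sulfur atom.

The step as drawn is `COC[C@:5]1(C)[CH:9]=[CH:1][CH2:8][S:6]1(=O)=O>>COC/[C:5](C)=[CH:9]\[CH:1]=[CH2:8].O=[S:6]=O`. As drawn, from left to right, this step is a cheletropic loss of sulfur dioxide from a 3-sulfolene to a diene. The ring holds five atoms: S6, C5, C9, C1 and C8. C5 carries a methyl group and a methoxymethyl group, C8 is a methylene, and C9 and C1 share the double bond of the ring. C5-S6 and C8-S6 break, C5-C9 and C1-C8 rise to double bonds, and C9-C1 drops to a single bond.

Which carbon-sulfur bond would stretch more? The forecaster reasoned that the quaternary carbon C5 would make C5-S6 the weaker bond. Alkyl substitution should also stabilise the radical-like character developing at C5. The forecaster expected C5-S6 to be the longer bond at the transition state and C8-S6 on its unsubstituted methylene to be stretched less. The forecaster guessed a separate length for each bond from these thoughts.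

What would the barrier be? The forecaster reasoned that both carbon-sulfur bonds would have to weaken substantially before the driving force of diene conjugation took over. It expected the alkyl substitution at C5 to ease the climb slightly. The forecaster guessed a single figure for the barrier from these two thoughts.

Where would the transition state lie along the path? Full cleavage should come late and the diene and sulfur dioxide should be strongly stabilised, and the forecaster concluded that the transition state would be central.

Now the calculation, and the shape of the path. The path has a single stage.

How high is the climb? What follows is electronic energy at ωB97M-V/def2-TZVP on geometries from B3LYP-D3(BJ)/def2-SVP in the gas phase wherever nothing else is named, with each barrier counted from the minimum at the reactant end of the path. The calculation finds a barrier in electronic energy above the minimum at the reactant end of the path at ωB97M-V/def2-TZVP//B3LYP-D3(BJ)/def2-SVP in the gas phase that comes to 30.6 kcal/mol. The blind forecast of 32.0 kcal/mol for the barrier in electronic energy above the minimum at the reactant end of the path at ωB97M-V/def2-TZVP//B3LYP-D3(BJ)/def2-SVP in the gas phase came out 1.4 kcal/mol too high, which counts as a hit. Across the whole step there is a reaction energy of 3.5 kcal/mol in electronic energy between the minima at the two ends of the path at ωB97M-V/def2-TZVP//B3LYP-D3(BJ)/def2-SVP in the gas phase.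

How do the two breaking bonds stretch? For the bond on the quaternary carbon the path runs from C5-S6 measuring 1.89 Å at the reactant end of the path to C5-S6 measuring 2.44 Å at the transition state. The forecast of 2.42 Å for C5-S6 came out 0.02 Å too short, which counts as a hit. On the methylene side the optimised structures have C8-S6 measuring 1.84 Å at the reactant end of the path and then C8-S6 measuring 2.21 Å at the transition state. The forecast of 2.20 Å for C8-S6 came out 0.01 Å too short, which counts as a hit.

What has become of the bonding at the saddle point? Bond orders are Wiberg bond orders in the IAO basis and charges are IAO charges, at B3LYP-D3(BJ)/def2-SVP. The two bonds to sulfur show a bond order of 0.28 for C5-S6 at the transition state and a bond order of 0.40 for C8-S6. The carbon chain of the ring shows a bond order of 1.33 for C5-C9, a bond order of 1.33 for C1-C8 and a bond order of 1.53 for C9-C1.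

Where does the charge sit? The sulfur atom carries a charge of 1.88 e on S6 at the reactant end of the path and then a charge of 1.51 e on S6 at the transition state. Its quaternary neighbour has a charge of -0.16 e on C5 at the reactant end of the path and then a charge of -0.02 e on C5 at the transition state. Its methylene neighbour has a charge of -0.44 e on C8 at the reactant end of the path and then a charge of -0.35 e on C8 at the transition state.

How far along the path does the saddle point stand? C5-S6 has made 60% of its change in bond order, and C8-S6 has made 46% of its change in bond order. The two breaking bonds have made 53% of their change in bond order on average. The blind forecast that the transition state would be central holds: this is a central transition state.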